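`N[C:1](=O)[O:2]N[CH:7]=[O:6]`

Two bonds have to be made, C7-O2 and C1-O6, and one has to be broken, C1-O2. In the reactant `N[C:1](=O)[O:2]N[CH:7]=[O:6]` the carbamoyl carbon C1 is held by O2, which is in turn bonded to the nitrogen of a formamide unit; C7 is the carbon of that formyl group and O6 is its oxygen. In the product `N[C:1](=O)[O:6][C@@H:7]1N[O:2]1` the carbamoyl group stands on O6, and O2 is joined to C7. O2 keeps its bond to the nitrogen and C7 keeps its bond to the same nitrogen, so the new link closes a three-membered ring of carbon, nitrogen and oxygen. The bond C7-O6 drops to a single bond, and C7 becomes a stereocentre with four different neighbours.

The whole change can be read as an exchange of partners: C1 passes from O2 to O6 while C7 takes up O2. At the saddle point the reacting atoms C1, O2, C7 and O6 form a ring of four atoms. The saddle point and the minima on both sides of it were optimised at B3LYP-D3(BJ)/def2-SVP in the gas phase; the remaining levels are single points on these structures.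

How high does such an exchange stand above the reactant? What does each of the other levels make of the same climb, and what of the energy of the ring-closed product? How far does each number lie from that of the geometry's own level?

A convention is needed before any energy is named: unless something else is named, an energy here is an electronic energy at B3LYP-D3(BJ)/def2-SVP in the gas phase, and a barrier is counted from the minimum at the reactant end of the path. For the climb to the saddle point, keeping the structures of the saddle point and of the minima on both sides as B3LYP-D3(BJ)/def2-SVP gave them, the barrier in electronic energy above the minimum at the reactant end of the path in the gas phase is 71.2 kcal/mol at B3LYP-D3(BJ)/def2-SVP, 71.9 kcal/mol at B3LYP/def2-SVP, 71.3 kcal/mol at M06-2X/def2-TZVP and 68.6 kcal/mol at ωB97M-V/def2-TZVP.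

The reaction energies form a set of their own. The geometry's own level yields a 27.7 kcal/mol reaction energy in electronic energy between the minima at the two ends of the path at B3LYP-D3(BJ)/def2-SVP in the gas phase. With the dispersion term left out comes a 27.5 kcal/mol reaction energy in electronic energy between the minima at the two ends of the path at B3LYP/def2-SVP//B3LYP-D3(BJ)/def2-SVP in the gas phase. The third level has a 22.9 kcal/mol reaction energy in electronic energy between the minima at the two ends of the path at M06-2X/def2-TZVP//B3LYP-D3(BJ)/def2-SVP in the gas phase. The fourth returns a 24.2 kcal/mol reaction energy in electronic energy between the minima at the two ends of the path at ωB97M-V/def2-TZVP//B3LYP-D3(BJ)/def2-SVP in the gas phase.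

The shifts of the barrier are taken in the same order of levels. Going from B3LYP-D3(BJ)/def2-SVP to B3LYP/def2-SVP//B3LYP-D3(BJ)/def2-SVP, in electronic energy in the gas phase, moves the barrier, counted from the minimum at the reactant end of the path, by 0.7 kcal/mol, which counts as about the same. Going from B3LYP-D3(BJ)/def2-SVP to M06-2X/def2-TZVP//B3LYP-D3(BJ)/def2-SVP, in electronic energy in the gas phase, moves the barrier, counted from the minimum at the reactant end of the path, by 0.1 kcal/mol, which counts as about the same. Going from B3LYP-D3(BJ)/def2-SVP to ωB97M-V/def2-TZVP//B3LYP-D3(BJ)/def2-SVP, in electronic energy in the gas phase, lowers the barrier, counted from the minimum at the reactant end of the path, by 2.6 kcal/mol.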